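Notes to self on the ring closure of `C/[CH:5]=[C:3](N)\[C:4](N)=[CH:7]/N` to `C[CH:5]1[CH:7](N)[C:4](N)=[C:3]1N`.

Start with the bonds. C7-C5 forms, and that is the only new bond. C4-C7 drops to a single bond, C3-C5 drops to a single bond, and C4-C3 rises to a double bond. Nothing is cut outright. The four reacting carbons are C5, C3, C4 and C7, joined in that sequence in the open chain, so linking the two ends closes a ring of four atoms.

Substituents, read off the drawing: C5 carries a methyl group and a hydrogen, C7 carries an amino group and a hydrogen, and C3 and C4 each carry an amino group. In the product the amino groups on C3 and C4 sit on the ring double bond, and the two ring carbons C5 and C7 have four single bonds each.

Questions to carry along the path. How long is the gap between the two chain ends when the bond changes start, and what has been paid in energy by then? Where on the path does the transition state lie? How high is the top? Does the path run in one stage or in several? And what does the new bond look like on the product side of the top?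

Two conventions before any number. For bonding, charges are IAO charges and bond orders are Wiberg bond orders in the IAO basis. For energetics, energies are given in electronic energy at B3LYP-D3(BJ)/def2-SVP in the gas phase, unless something else is named, and a barrier is counted from the minimum at the reactant end of the path.

Now walk it from the reactant end. The thing to look at near the start of the stretch is the distance between the chain ends. The calculation gives this situation for the molecule: 5% into the stretch of the path in which the bonds change, the electronic energy at B3LYP-D3(BJ)/def2-SVP in the gas phase stands at 24.7 kcal/mol above the minimum at the reactant end of the path; C7-C5 is 2.79 Å long (bond order 0.11).

Next, the position of the top. According to the calculation, the transition state comes at 53% of the stretch of the path in which the bonds change. As for the new bond, C7-C5 is half changed at 54% of that stretch. The calculation's verdict on the position is that judged by how far the bond changes have come, the transition state is central. On the shape of the profile, the path runs in one stage.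

The height comes next. The calculation puts the top at a 46.2 kcal/mol barrier in electronic energy above the minimum at the reactant end of the path at B3LYP-D3(BJ)/def2-SVP in the gas phase. A single point on the same geometries gives a 48.9 kcal/mol barrier in electronic energy above the minimum at the reactant end of the path at ωB97M-V/def2-TZVP//B3LYP-D3(BJ)/def2-SVP in the gas phase.

Then move past the top toward the cyclobutene. What to look at there is again the pair of ring carbons being joined, and where the energy stands. In the calculation, 73% into the stretch of the path in which the bonds change, the electronic energy at B3LYP-D3(BJ)/def2-SVP in the gas phase stands at 40.0 kcal/mol above the minimum at the reactant end of the path; C7-C5 is 2.06 Å long (bond order 0.71).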